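The bonds that have to be made and broken can be read from the atom labels in `CC(C)C(C)(C)[C:2]#[CH:1].C[S:8][OH:6]>>CC(C)C(C)(C)/[CH:2]=[CH:1]/[S@@:8](C)=[O:6]`. As drawn, from left to right, this step is a syn addition of a sulfenic acid to an alkyne over five centres, giving the vinyl sulfoxide. The alkyne `[CH:1]#[C:2]C(C)(C)C(C)C` is terminal: C1 bears a hydrogen, and C2 bears a tertiary alkyl group with two methyl groups and an isopropyl group on its attachment carbon. The sulfenic acid `C[S:8][OH:6]` has a methyl group on S8, and S8 is joined to O6, which bears H6. The product `CC(C)C(C)(C)/[CH:2]=[CH:1]/[S@@:8](C)=[O:6]` is the vinyl sulfoxide, a single molecule that holds the atoms of both reactants. C1-S8 is a new bond, joining the terminal alkyne carbon to sulfur. C2-H6 is a new bond, placing the hydrogen of the acid on the carbon that bears the alkyl group. O6-H6 breaks, and O6 is then bonded to sulfur alone. C2-C1 drops from a triple bond to a double bond. The sulfur-oxygen bond, drawn single in the acid, is drawn double in the sulfoxide. Across the new double bond, the alkyl group on C2 and S8 on C1 are drawn trans, which places H6 and S8 cis. S8 is a stereocentre in the product and is drawn with one defined configuration. Everything here is at B3LYP-D3(BJ)/def2-SVP in the gas phase, the geometries and harmonic frequencies too; both reaction energies are differences between the separate, relaxed molecules of the two sides, product side less reactant side; in this class two molecules become one. A correction of +2.8 kcal/mol leads from this step's reaction energy of -25.3 kcal/mol in electronic energy to -22.5 kcal/mol with zero-point energy. Every vibration keeps some energy even at absolute zero, its zero-point energy; where two molecules join, part of their translation and rotation turns into new vibrations, which add to the product side's zero-point energy. Class aside, over 22,029 computed steps in which two molecules become one, none larger than 28 non-hydrogen atoms, the corrections have their median at +4.5 kcal/mol; +3.4 kcal/mol to +5.6 kcal/mol holds four in five; where no class is known, add 4.5 kcal/mol to the electronic reaction energy and keep a margin of 1.1 kcal/mol. That margin comes from the classes counted, most of them cycloadditions, and holds less often outside them. For the 289 steps counted in this class alone the correction has a median of +2.9 kcal/mol and spans +2.7 kcal/mol to +3.1 kcal/mol in four cases of five; this step's own correction lies inside that range. For a further step of the class: add 2.9 kcal/mol to its electronic reaction energy to obtain the one with zero-point energy; margin 0.2 kcal/mol, that range's farthest reach from its median; the margins told here describe the correction's spread, not the reaction energy's accuracy. Here the rule by the count of molecules yields -20.8 kcal/mol and the calculation -22.5 kcal/mol: a gap of 1.7 kcal/mol, outside that rule's margin of 1.1 kcal/mol. Worked with the class's median, -25.3 kcal/mol plus 2.9 kcal/mol comes to -22.4 kcal/mol, 0.1 kcal/mol from the computed -22.5 kcal/mol, inside the class's margin of 0.2 kcal/mol; the nearer estimate is the class's.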